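Before any number is quoted for this step, what do the drawn structures alone tell us? The reactant `Brc1ccc([C:3](/[CH:6]=[CH:5]\[CH:7]=[CH2:8])=[CH2:4])cc1` carries a bromophenyl ring on C3. C3 also holds the methylene end C4 by a double bond and is joined by a single bond to C6. From C6 the chain runs over C5 and C7 to the other methylene end, C8. Neither C4 nor C8 bears anything but hydrogen, and the bromine sits on the far side of the aryl ring, away from every reacting atom.

The product `Brc1ccc([C:3]2=[CH:6][CH:5]=[CH:7][CH2:8][CH2:4]2)cc1` has a six-membered ring. To reach it, C8-C4 forms. C8-C7 drops to a single bond, and C5-C6 drops to a single bond, and C3-C4 drops to a single bond. C7-C5 rises to a double bond, and C6-C3 rises to a double bond. The aryl group stays on C3 throughout.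

How high is the barrier, then? That question is incomplete until one knows in which energy, with which method, in which medium and from which starting point. Here energies are given in electronic energy at ωB97M-V/def2-TZVP//B3LYP-D3(BJ)/def2-SVP in the gas phase, unless something else is named, and a barrier is counted from the reactant at its lowest located minimum. On these terms the saddle point stands at a barrier in electronic energy above the reactant at its lowest located minimum at ωB97M-V/def2-TZVP//B3LYP-D3(BJ)/def2-SVP in the gas phase that comes to 27.0 kcal/mol.

Is that the one starting point on offer? The path from the saddle point back toward the reactant ends in a minimum of its own, and counting from there the calculation finds a barrier in electronic energy above the minimum at the reactant end of the path at ωB97M-V/def2-TZVP//B3LYP-D3(BJ)/def2-SVP in the gas phase that comes to 23.2 kcal/mol.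

What happens if the geometries are kept and the method is exchanged? Side by side, the barrier in electronic energy above the reactant at its lowest located minimum in the gas phase, always with the saddle point and the minima on both sides as optimised at B3LYP-D3(BJ)/def2-SVP, comes to 24.0 kcal/mol at B3LYP-D3(BJ)/def2-SVP, 24.4 kcal/mol at B3LYP/6-31G(d), 25.5 kcal/mol at M06-2X/6-31G(d), 26.1 kcal/mol at ωB97X-D/def2-SVP and 27.0 kcal/mol at ωB97M-V/def2-TZVP. Against the method of the geometries themselves, in electronic energy in the gas phase, the change from B3LYP-D3(BJ)/def2-SVP to B3LYP/6-31G(d)//B3LYP-D3(BJ)/def2-SVP moves the barrier, counted from the reactant at its lowest located minimum, by 0.4 kcal/mol, which counts as about the same. Next, in electronic energy in the gas phase, the change from B3LYP-D3(BJ)/def2-SVP to M06-2X/6-31G(d)//B3LYP-D3(BJ)/def2-SVP raises the barrier, counted from the reactant at its lowest located minimum, by 1.6 kcal/mol. Likewise, in electronic energy in the gas phase, the change from B3LYP-D3(BJ)/def2-SVP to ωB97X-D/def2-SVP//B3LYP-D3(BJ)/def2-SVP raises the barrier, counted from the reactant at its lowest located minimum, by 2.1 kcal/mol.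

And what does a surrounding medium do to the count? For the continuum of toluene, going from the gas phase to a conductor-like polarizable continuum model of toluene at B3LYP-D3(BJ)/def2-SVP, in electronic energy, moves the barrier, counted from the reactant at its lowest located minimum, by 0.1 kcal/mol, which counts as about the same. For acetonitrile in the same kind of model, going from the gas phase to a conductor-like polarizable continuum model of acetonitrile at B3LYP-D3(BJ)/def2-SVP, in electronic energy, moves the barrier, counted from the reactant at its lowest located minimum, by 0.2 kcal/mol, which counts as about the same. With the other model of acetonitrile, going from the gas phase to the SMD (solvation model based on density) continuum model of acetonitrile at B3LYP-D3(BJ)/def2-SVP, in electronic energy, lowers the barrier, counted from the reactant at its lowest located minimum, by 1.2 kcal/mol.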